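`Clc1ccc([N:9]=[N+:7]=[N-:4])cc1.CCN(C)[C:8]#[N:5]`

The ring where the bonds change is the one that the five reacting atoms N9, N7, N4, N5 and C8 form at the saddle point, in this reaction: `Clc1ccc([N:9]=[N+:7]=[N-:4])cc1.CCN(C)[C:8]#[N:5]>>CCN(C)[c:8]1[n:9](-c2ccc(Cl)cc2)[n:7][n:4][n:5]1`.

The step drawn here, read from left to right, is a 1,3-dipolar cycloaddition of an organic azide to a cyano group.

The azide is a chain of three nitrogens. N9 is the inner end, bonded to a benzene ring that carries chlorine para to it. N7 is the middle atom, with the formal plus charge. N4 is the outer end, with the formal minus charge and no substituent. The other molecule is a cyanamide: C8 is triple-bonded to N5, and C8 also bears an amine nitrogen carrying one ethyl and one methyl group. N5 is the bare end of the cyano group, bonded to C8 alone.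

Two bonds form, each joining an end of the azide to an end of the cyano group: N9-C8 closes on the carbon, N4-N5 on the nitrogen. N9-N7, drawn double in the azide, drops to a single bond. C8-N5, triple in the cyanamide, is a ring bond in the product. New in the product is a five-membered ring of four nitrogens and one carbon, a tetrazole, with both formal charges gone: N9 now bears the chlorophenyl group, and C8 the amine nitrogen.

In this class two molecules meet at the saddle point; its barriers here are measured from the separated molecules, at B3LYP-D3(BJ)/def2-SVP, gas phase, on that level's own geometries and harmonic frequencies. At absolute zero the vibrations still hold energy, the zero-point energy; its change up to the saddle point corrects the electronic barrier. With zero-point energy the barrier of this step reads 21.6 kcal/mol, in electronic energy 20.8 kcal/mol: they differ by the correction, +0.8 kcal/mol. Over 31 counted steps of the class: a median correction of +0.9 kcal/mol, +0.7 kcal/mol to +1.1 kcal/mol for four in five; this step's correction lies inside that range. For a further step of the class: its electronic barrier plus 0.9 kcal/mol, margin 0.2 kcal/mol: enough in at least four of five counted steps. Checked on this step itself: 21.7 kcal/mol from the rule, 21.6 kcal/mol from the calculation, a distance of 0.1 kcal/mol, inside the margin.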